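What is the barrier of this step, given that one saddle point can be quoted as several different numbers?

The bonds at stake are those of `Fc1ccccc1[C:6]([CH:5]=[C:9]=[O:8])=[O:3].C[C:7](C(F)(F)F)=[O:2]>>C[C@@:7]1(C(F)(F)F)[O:3][C:6](c2ccccc2F)=[CH:5][C:9](=[O:8])[O:2]1`: O3-C7 forms and C9-O2 forms. Nothing is drawn as breaking outright; double bonds become single ones instead. O3-C6 drops to a single bond, C5-C9 drops to a single bond, C7-O2 drops to a single bond, and C6-C5 rises to a double bond. O3 is the carbonyl oxygen on C6, and C9 is the central carbon of the ketene, bearing O8. On the partner, C7 is the carbonyl carbon, with a methyl and a trifluoromethyl group, and O2 is its oxygen. The product holds a six-membered ring with two oxygens in it. As drawn, from left to right, this step is a [4+2] cycloaddition of an alpha-oxoketene with a carbonyl compound to a 1,3-dioxin-4-one.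

Three questions are open. How high does the saddle point stand above the separated molecules? How far does that height move from one kind of energy to the next? And where does the step end?

A convention comes in here: unless something else is named, an energy here is an electronic energy at ωB97M-V/def2-TZVP on geometries from B3LYP-D3(BJ)/def2-SVP in the gas phase, and a barrier is counted from the separated molecules. On this footing the step has a 3.2 kcal/mol barrier in electronic energy above the separated molecules at ωB97M-V/def2-TZVP//B3LYP-D3(BJ)/def2-SVP in the gas phase.

With zero-point energy included, the calculation arrives at a 4.7 kcal/mol barrier in electronic energy with zero-point energy above the separated molecules at ωB97M-V/def2-TZVP//B3LYP-D3(BJ)/def2-SVP in the gas phase. Seen as a shift, going from electronic energy to electronic energy with zero-point energy at B3LYP-D3(BJ)/def2-SVP in the gas phase raises the barrier, counted from the separated molecules, by 1.5 kcal/mol.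

Enthalpy is the next kind, with a 4.0 kcal/mol barrier in enthalpy above the separated molecules at ωB97M-V/def2-TZVP//B3LYP-D3(BJ)/def2-SVP in the gas phase. As a shift, going from electronic energy to enthalpy at B3LYP-D3(BJ)/def2-SVP in the gas phase moves the barrier, counted from the separated molecules, by 0.9 kcal/mol, which counts as about the same.

Free energy comes after it, and here the step shows a 19.2 kcal/mol barrier in free energy (harmonic, 1 atm) above the separated molecules at ωB97M-V/def2-TZVP//B3LYP-D3(BJ)/def2-SVP in the gas phase. Put as a shift, going from electronic energy to free energy (harmonic, 1 atm) at B3LYP-D3(BJ)/def2-SVP in the gas phase raises the barrier, counted from the separated molecules, by 16.1 kcal/mol.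

The low modes are the next choice. The treatment after Grimme gives each vibration an entropy between that of a harmonic oscillator and that of a free rotor, closer to the rotor the softer the vibration, and it leaves zero-point energy and enthalpy harmonic. With that treatment the saddle point stands at a 19.6 kcal/mol barrier in free energy (low modes after Grimme, 1 atm) above the separated molecules at ωB97M-V/def2-TZVP//B3LYP-D3(BJ)/def2-SVP in the gas phase.

The standard state is the remaining choice. Harmonic modes then come to a 17.3 kcal/mol barrier in free energy (harmonic, 1 M) above the separated molecules at ωB97M-V/def2-TZVP//B3LYP-D3(BJ)/def2-SVP in the gas phase. Low modes after Grimme come to a 17.7 kcal/mol barrier in free energy (low modes after Grimme, 1 M) above the separated molecules at ωB97M-V/def2-TZVP//B3LYP-D3(BJ)/def2-SVP in the gas phase. Measured from the bare electronic number, going from electronic energy to free energy (low modes after Grimme, 1 M) at B3LYP-D3(BJ)/def2-SVP in the gas phase raises the barrier, counted from the separated molecules, by 14.6 kcal/mol.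

The step leads to the ring product. The path has a -23.3 kcal/mol reaction energy in electronic energy between the minima at the two ends of the path at B3LYP-D3(BJ)/def2-SVP in the gas phase. It also has a -23.4 kcal/mol reaction energy in electronic energy between the minima at the two ends of the path at ωB97M-V/def2-TZVP//B3LYP-D3(BJ)/def2-SVP in the gas phase.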